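`c1(ccccc1)NC(c1c(nn2c1[n:3][c:1]([c:8](c2N)[C:6]#N)-[c:7]1[cH:2]c(OC)cc[c:4]1OC)Nc1ccc(cc1)OC)=O`

Start with the bond that turns: C1-C7 in molecule A, `c1(ccccc1)NC(c1c(nn2c1[n:3][c:1]([c:8](c2N)[C:6]#N)-[c:7]1[cH:2]c(OC)cc[c:4]1OC)Nc1ccc(cc1)OC)=O`, which joins a methoxy-bearing benzene ring to the pyrimidine ring of a fused bicycle. The step, each time, is a turn about the bond between two aromatic rings, by way of the flat form. Who did the sums? The neural network potential OrbMol v2 yielded energies and geometries. Now, what sits at the bond? Of the four atoms beside the axis of molecule A, C4 bears a methoxy group, C2 bears a hydrogen, C8 bears a cyano group and N3 is bare. Further out, the benzene ring carries another methoxy group, and the fused core carries an amino group, an anilino group and a phenyl amide. Going through the plane brings C8 of molecule A past C2 and N3 past C4.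

Turn next to molecule B, `[c:12]1(C#N)[c:10]([c:15]2c([CH3:11])nn(c2nc1-c1ccc(cc1)CC)-c1ccccc1)-[c:13]1[c:16](OC)ccc[cH:9]1`, where C10-C13 links a methoxy-bearing benzene ring to the pyridine ring of a core fused with a pyrazole. What flanks this bond? Next to the axis of molecule B, C15 belongs to a fused ring, C12 bears a cyano group, C16 bears a methoxy group and C9 bears a hydrogen. Look at the pyrazole carbon bonded to C15: it carries a methyl group, and H11 belongs to that methyl. In the flat form of molecule B C15 lines up with C9, and C12 with C16.

Your last case is molecule C, `C1([c:22]2n3ccsc3[n:19][c:21]2-[c:17]2[c:18](OC)ccc[cH:23]2)[C:24](=C(NC(=C1C(=O)OC)C)C)C(OC)=O`, whose C21-C17 bond links a methoxy-bearing benzene ring to the imidazole ring of a fused imidazole and thiazole pair. Around C21-C17 of molecule C, N19 is bare, C22 bears a branched alkyl carbon, C23 bears a hydrogen and C18 bears a methoxy group. That alkyl carbon is a ring member of a dihydropyridine with ester groups, and C24 is its neighbour in that ring. Going through the plane brings C22 of molecule C past C23 and N19 past C18.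

How do the barriers rank? Hold that question while you walk each rotation over the top. In the first minimum the angle between the two ring planes of molecule A is about 45°, at the saddle point 5°, in the second minimum about 45°. Here C6 is the cyano carbon on C8, and H2 is the hydrogen on C2. Where C8 of molecule A passes C2, the nearest approach is C6···H2 at 2.09 Å. At the saddle point the twist of one ring against the other of molecule B comes to 4°; it is about 60° in the first minimum and about 65° in the second minimum. Find H9 on C9 before you read the contact. On the edge where C15 of molecule B faces C9, the closest contact at the saddle point is H11···H9 at 2.02 Å. The angle between the two ring planes of molecule C is about 85° in the first minimum, 2° in the transition structure and about 90° in the second minimum. You will find H23 on C23. On the edge where C22 of molecule C faces C23, the closest contact at the saddle point is C24···H23 at 2.45 Å. The potential was built to copy ωB97M-V with def2-TZVPD. Now take up the energies, and fix your yardstick first. Gas-phase electronic energy is meant, measured from the starting form. You find a climb of 6.8 kcal/mol to the saddle point for molecule A. A single starting conformer stands behind each barrier. The end minus the start of molecule A comes to 0.0 kcal/mol, and the two count as level. Next comes a climb of 13.1 kcal/mol to the saddle point for molecule C. End minus start of molecule C comes to 0.5 kcal/mol, and the two count as level. Last you read a climb of 24.5 kcal/mol to the saddle point for molecule B. End minus start of molecule B is 0.0 kcal/mol, too little to call one the lower. Each molecule has a single computed saddle point here, and others may exist. What order do these figures make? Ranked by rising barrier: molecule A, molecule C, molecule B. Read that order with care: the phenyl amide of molecule A, the ethylphenyl group of molecule B and the dihydropyridine esters of molecule C all lie away from the turning bond. The molecules differ in more than the groups next to the axis.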